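`[CuH:1]<-1(<-[P](C)(C)C)(<-[P](C)(C)C)<-[CH:3](Cn2c(c3ccccc3c(Cc3c4ccccc4ccc3)n2)=O)=[CH2:4]1`

The organic partner is a terminal alkene, C3-C4, held side-on by Cu1, and you ask what the hydrogen H1 on that copper does to it. The inner carbon C3 carries a methylene tied to a ring nitrogen of a fused ring system with a carbonyl, and that ring system bears a second fused aromatic group on its own methylene. Here is the step: `[CuH:1]<-1(<-[P](C)(C)C)(<-[P](C)(C)C)<-[CH:3](Cn2c(c3ccccc3c(Cc3c4ccccc4ccc3)n2)=O)=[CH2:4]1>>[Cu:1]([CH2:4][CH2:3]Cn1c(c2c(c(Cc3c4ccccc4ccc3)n1)cccc2)=O)(<-[P](C)(C)C)<-[P](C)(C)C`. An arrow in the drawing shows a ligand atom that lends electrons to the metal, and arrows from neighbouring carbons stand for one side-on hold. The step is the shift of a hydride from copper to the inner carbon of a bound alkene. At the start Cu1 bears two trimethylphosphine ligands, and H1 sits directly on the metal beside the alkene. As drawn, C3-H1 forms, and Cu1-H1 and Cu1-C3 break. Read that as a move of H1 from the metal onto C3, while C4 stays on Cu1 and the product is a copper alkyl with both phosphines in place. Neither ring system changes any bond in this step. The geometries and energies were computed with OrbMol v2 (a neural network potential); the potential was trained to reproduce ωB97M-V/def2-TZVPD, and a small network, taught at that level on copper hydride insertions that leave copper on the inner carbon and on like steps at other metals, but on none that leave copper on the end carbon, corrected both geometries and energies.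

Now put what the drawing leaves open as questions. Which end of the alkene takes the hydrogen? The drawing fixed the direction of addition, the calculation did not find it, and the direction with Cu1 on C3 is not covered here. Does the hydride go for some other group of the molecule before the alkene? Whether the hydride would take another group of the molecule first was not examined. What spin does the complex carry? All three points were computed with paired spins, as a singlet.

Now walk through the shape, and watch H1 first. Cu1-H1 goes from 1.60 Å at the outset to 1.63 Å at the top, and C3-H1 is 1.69 Å at the top. Then turn to the carbon that receives it. Cu1-C3 is 2.19 Å at the outset and 2.12 Å at the top. Last, look at the alkene itself. C3-C4 is 1.36 Å at the outset and 1.41 Å at the top. At the finish the drawing gives Cu1 on C4 and the former H1 on C3. No bond lengths are given for the end, as too few were checked.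

Now the energies. The zero is the starting minimum, in gas-phase electronic energy. The step climbs a barrier that comes to 7.5 kcal/mol. A single initial conformer underlies the barrier. The end lies 21.8 kcal/mol below the start, and from there the step back has 29.3 kcal/mol for the reverse step. The electronic energies hold no zero-point energy, and a hydrogen moves in this step.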